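`CC(C)(C)[C:8]1=[CH:4][C@@H:11]2[CH:5]=[CH:9][C@H:10]1[C:3](=O)[O:7]2>>O=[C:3]=[O:7].CC(C)(C)[c:8]1[cH:10][cH:9][cH:5][cH:11][cH:4]1`

`O=[C:3]1[C@H:10]2[CH:9]=[CH:5][C@@H:11]([O:7]1)[CH:4]=[CH:8]2>>O=[C:3]=[O:7].[cH:10]1[cH:9][cH:5][cH:11][cH:4][cH:8]1`

Taken from left to right as drawn, the one reaction is a retro-Diels-Alder loss of carbon dioxide from the bicyclic adduct of a 2-pyrone and an alkyne and so is the other.

One group separates the two reactions: C8 carries a tert-butyl group in the tert-butyl member and a hydrogen atom in the hydrogen member. The left-hand side of each holds one molecule, a six-membered carbon ring of C10, C9, C5, C11, C4 and C8 with the double bonds C9-C5 and C8-C4, its atoms C10 and C11 bridged by the lactone unit of C3 and O7. The right-hand side holds two molecules: carbon dioxide, built from C3, O7 and the carbonyl oxygen, and the same six carbons as a benzene ring, with tert-butylbenzene in the tert-butyl member and benzene in the hydrogen member. Two bonds break, C10-C3 and C11-O7, and no new connection between atoms appears. O7-C3 rises to a double bond. C10-C9, C10-C8, C5-C11 and C11-C4, drawn single on the left, gain double-bond character in the benzene ring, where C9-C5 and C8-C4 are ring bonds as well. On the left, the group sits on C8, an atom of C8-C4 and C10-C8, and next to C10, one end of the breaking bond C10-C3; C11 lies two bonds from C8. On the right, it is the substituent on the benzene ring at C8, between C10 and C4.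

The four numbers rest on the structures optimised at B3LYP-D3(BJ)/def2-SVP, on which the harmonic frequencies are computed at the same level; both reaction energies are defined alike: the difference between the separate, relaxed molecules of the two sides, with the left-hand side subtracted; neither the level nor the medium changes: each number is a reaction energy at B3LYP-D3(BJ)/def2-SVP in the gas phase; reaction energies are ranked with their signs, the more negative being the lower, and not ranked at 1.0 kcal/mol or less apart; the conditions behind a free energy are an ideal gas at 1 atm for each molecule, and 298.15 K; two product molecules have more free motion than the one reactant had, and only the free energy counts that gain of entropy.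

For the reaction energy in electronic energy the calculation returns -44.8 kcal/mol for the tert-butyl member and -50.0 kcal/mol for the hydrogen member: a difference of 5.2 kcal/mol, and the hydrogen member lies lower.

In free energy the reaction energy of the tert-butyl member is -58.2 kcal/mol and that of the hydrogen member -61.7 kcal/mol; the difference comes to 3.5 kcal/mol, and the lower value belongs to the hydrogen member.

Subtracting the tert-butyl member's reaction energy from the hydrogen member's gives the energy of a formal exchange: the hydrogen member's reaction forwards, the tert-butyl member's backwards.

The shifts from electronic energy to free energy are -13.4 kcal/mol (the tert-butyl member) and -11.7 kcal/mol (the hydrogen member); the difference between the two changes by 1.7 kcal/mol, from -5.2 kcal/mol to -3.5 kcal/mol.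

The count for this class covers 326 pairs built from 245 reactions: a pair's difference changes by a median of 0.4 kcal/mol, against 13.4 kcal/mol for a reaction energy alone, both as sizes; in eight pairs out of ten the change is 0.8 kcal/mol or less; a lower member is named in electronic energy in 247 pairs; in free energy that member stays lower in 213, gives way in none, and the call is too close in 34; that count includes this pair.

Given a further pair from this class, no correction is applied: the difference in electronic energy is taken over in free energy, and eight times out of ten that misses by 0.8 kcal/mol or less; in 213 of the 247 ranked pairs the lower member stays the same; single reaction energies are shifted at least twice as much, 13.4 kcal/mol against 0.4 kcal/mol in the median; the accuracy of the harmonic treatment is not what these counts test.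

This pair: a change of 1.7 kcal/mol in the difference, outside the 0.8 kcal/mol that covers eight pairs in ten; and the hydrogen member keeps the lower reaction energy from electronic energy to free energy.

How often such an estimate holds was counted on some computed cases of the class; for further cases it may hold less often.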